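Notes to self on the loss of dihydrogen from `CC#CCN1CC1`, labelled `C1CN1[CH2:3][C:5]#[C:4][CH3:9]`.

Start with what the drawing shows. C3 is a methylene carbon that carries the nitrogen of a three-membered ring on one side and the alkyne carbon C5 on the other. C9 is the methyl carbon at the opposite end, bonded to the other alkyne carbon C4. The carbon chain therefore runs C3, C5, C4, C9, with the triple bond in the middle and a carbon bearing hydrogen at each end. H3 sits on C3 and H9 sits on C9. The nitrogen ring appears unchanged on both sides of the arrow.

The products are `C=C=C=CN1CC1` and `[H][H]`. Reading the whole reaction, `C1CN1[CH2:3][C:5]#[C:4][CH3:9]>>C1CN1[CH:3]=[C:5]=[C:4]=[CH2:9].[H][H]`, the list of changes is short. C3-H3 breaks. C9-H9 breaks. H9-H3 forms, and that is the dihydrogen molecule. In the chain, C9-C4 rises to a double bond, C5-C3 rises to a double bond, and C4-C5 drops to a double bond, so three cumulated double bonds stand where the alkyne was. Counting round H3, C3, C5, C4, C9, H9, the reacting atoms form a ring of six at the transition state.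

Questions to carry along the path. Do the two bonds from carbon to hydrogen go as a pair, or one and then the other? Where on the path does the transition state lie? How high is the top?

Conventions, said once: charges are IAO charges and bond orders are Wiberg bond orders in the IAO basis. Also, the level is B3LYP-D3(BJ)/def2-SVP in the gas phase and the energies are given in electronic energy, unless something else is named; a barrier is counted from the minimum at the reactant end of the path.

Walking from the reactant end, the thing to look at is the gap between the two hydrogens, set against the two bonds that still hold them to carbon. On the climb, 23% into the stretch of the path in which the bonds change, the electronic energy at B3LYP-D3(BJ)/def2-SVP in the gas phase stands at 71.6 kcal/mol above the minimum at the reactant end of the path; H9-H3 is 1.21 Å long (bond order 0.25), C9-H9 is 1.41 Å long (0.64), C3-H3 is 1.42 Å long (0.63). The two ends of the chain carry different neighbours, the nitrogen ring at C3 and nothing but hydrogens at C9, which raises the pairing question directly. On that, along the path C9-H9 and C3-H3 change together.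

Next, the position of the top. In the calculation the transition state comes at 38% of the stretch of the path in which the bonds change.

Then the height. The path's own top amounts to a 77.6 kcal/mol barrier in electronic energy above the minimum at the reactant end of the path at B3LYP-D3(BJ)/def2-SVP in the gas phase. A single-point energy on the same geometry yields an 86.0 kcal/mol barrier in electronic energy above the minimum at the reactant end of the path at ωB97M-V/def2-TZVP//B3LYP-D3(BJ)/def2-SVP in the gas phase.

Last thing to check is the product end. What to look at there is the length of the new bond between the hydrogens, and the distance of each hydrogen from the carbon that it left. Close to the end of the stretch, 95% into the stretch of the path in which the bonds change, the electronic energy at B3LYP-D3(BJ)/def2-SVP in the gas phase stands at 63.3 kcal/mol above the minimum at the reactant end of the path; H9-H3 is 0.80 Å long (bond order 0.92), C9-H9 is 2.12 Å long (0.05), C3-H3 is 2.14 Å long (0.05).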